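`C[C:1](C[NH:7][C:8](=O)O)=[O:4]`

A: Start with the ring of atoms in which the bonds change: C1, O4, C8 and N7. At the saddle point these reacting atoms form a ring of four atoms.

B: Give me the structures, so that I can place those labels.

A: The reactant is `C[C:1](C[NH:7][C:8](=O)O)=[O:4]`, the product `C[C:1]1([O:4][C:8](=O)O)C[NH:7]1`. In the reactant N7 carries the carboxyl carbon C8 and is linked through a methylene group to the ketone carbon C1, which is double-bonded to O4.

B: And in the product N7 is bonded to C1, while C8 hangs on O4. Which bonds does that ask for?

A: N7-C1 forms, and C8-O4 forms. N7-C8 breaks. C1-O4 drops to a single bond. The carboxyl group passes from nitrogen to oxygen, and nitrogen takes the carbon that oxygen was double-bonded to.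

B: N7, the methylene carbon and C1 are then all joined to one another, so the product holds a three-membered ring with nitrogen in it. Where do the geometries come from?

A: The saddle point and the minima on both sides of it were optimised at B3LYP-D3(BJ)/def2-SVP; the other two levels are single points on those structures.

B: Then my questions are these. How high is the barrier for such an exchange? What does each of the three levels say? And how high does the product lie? Before any energy, state your convention.

A: Here it is: barriers are counted from the minimum at the reactant end of the path; unless something else is named they are given in electronic energy, in the gas phase, at B3LYP-D3(BJ)/def2-SVP.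

B: The barriers, then.

A: For this exchange of partners, the barrier in electronic energy above the minimum at the reactant end of the path in the gas phase, always with the saddle point and the minima on both sides as optimised at B3LYP-D3(BJ)/def2-SVP, comes to 71.4 kcal/mol at B3LYP-D3(BJ)/def2-SVP, 67.0 kcal/mol at M06-2X/def2-TZVP and 67.6 kcal/mol at ωB97M-V/def2-TZVP.

B: Now the product side, level by level.

A: The geometry's own level yields a reaction energy in electronic energy between the minima at the two ends of the path at B3LYP-D3(BJ)/def2-SVP in the gas phase that comes to 35.6 kcal/mol. The next single point has a reaction energy in electronic energy between the minima at the two ends of the path at M06-2X/def2-TZVP//B3LYP-D3(BJ)/def2-SVP in the gas phase that comes to 29.8 kcal/mol. The third level returns a reaction energy in electronic energy between the minima at the two ends of the path at ωB97M-V/def2-TZVP//B3LYP-D3(BJ)/def2-SVP in the gas phase that comes to 32.7 kcal/mol.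

B: Back to the barrier. What is the shift of each single point against the level of the geometry, in the same order?

A: For the one, set against B3LYP-D3(BJ)/def2-SVP, M06-2X/def2-TZVP//B3LYP-D3(BJ)/def2-SVP lowers the barrier, counted from the minimum at the reactant end of the path, by 4.4 kcal/mol, both in electronic energy in the gas phase.

B: And for the other?

A: There, set against B3LYP-D3(BJ)/def2-SVP, ωB97M-V/def2-TZVP//B3LYP-D3(BJ)/def2-SVP lowers the barrier, counted from the minimum at the reactant end of the path, by 3.8 kcal/mol, both in electronic energy in the gas phase.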